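How does this step run, from the two partners to the ring, and how high is the way over: `C/[C:2](C(=O)C(F)(F)F)=[S+:3]\[O-:5].C[C:4]#[C:1]CO>>C[C@:2]1(C(=O)C(F)(F)F)[S:3][O:5][C:4](C)=[C:1]1CO`?

Start with the bonds. Two have to be made, C2-C1 and O5-C4, and none has to break outright. C2-S3 drops to a single bond. C1-C4 is a triple bond on the left of the arrow and a double bond on the right. Compare the atoms on the two sides of the drawing and you can check each of these for yourself.

Now look at what those atoms carry. On the left, C2 bears a methyl group and a carbonyl group with a trifluoromethyl group on it, and it is double-bonded to S3. S3 has the formal positive charge and is bonded to O5, which has the formal negative charge. So the chain of C2, S3 and O5 ends in C2 and O5. In the second molecule, C4 bears a methyl group, C1 bears a hydroxymethyl group, and the triple bond runs between them.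

On the right, the formal charges are gone, and C2, S3, O5, C4 and C1 are joined in a five-membered ring. C2 keeps its methyl group and its carbonyl group and is now a stereocentre. C4 keeps its methyl group, C1 keeps its hydroxymethyl group, and the double bond of the ring runs between them.

The step drawn here, read from left to right, is a 1,3-dipolar cycloaddition of a sulfine (a thiocarbonyl oxide) to an alkyne. This sulfine has two forms, and this step starts from the one with the larger group on carbon across from the oxygen; its barrier and reaction energy count from that form alone.

The drawing has told us what it can, and from here on the calculation speaks. For the energies, energies are given in electronic energy at B3LYP-D3(BJ)/def2-SVP in the gas phase and a barrier is counted from the complex of the two partners, unless something else is named. For the bonds, the bond orders are of Wiberg's kind, in the IAO basis and the charges are IAO charges.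

Keep your eye on C2-C1 and O5-C4: at 24% of the stretch of the path in which the bonds change, the electronic energy at B3LYP-D3(BJ)/def2-SVP in the gas phase is 21.0 kcal/mol above the complex of the two partners, with C2-C1 at 2.34 Å (bond order 0.20), O5-C4 at 2.31 Å (0.17).

Where does the transition state lie? The transition state is reached at 36% of the stretch of the path in which the bonds change.

How high is that point? The calculation gives a 22.8 kcal/mol barrier above the complex of the two partners, in electronic energy at B3LYP-D3(BJ)/def2-SVP in the gas phase. Beside it stands a 28.9 kcal/mol barrier above the complex of the two partners, in electronic energy at ωB97M-V/def2-TZVP//B3LYP-D3(BJ)/def2-SVP in the gas phase.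

How far have the two forming bonds come at that point, on the scale of bond order? The two forming bonds have made 31% of their change in bond order at the transition state, on average: by that measure (under 40% early, over 60% late) it is early; where it lies on the way, in per cent of the stretch, is another measure. Along the path the bonds change in one stage.

Then read C2-C1 and O5-C4 once more: at 96% of the stretch of the path in which the bonds change, the electronic energy at B3LYP-D3(BJ)/def2-SVP in the gas phase is 28.6 kcal/mol below the complex of the two partners, with C2-C1 at 1.59 Å (bond order 0.93), O5-C4 at 1.40 Å (1.00).

From the point at 96% of that stretch the energy has 25.8 kcal/mol yet to fall to the minimum at the product end of the path. Next comes a -54.4 kcal/mol reaction energy between the minima at the two ends of the path, in electronic energy at B3LYP-D3(BJ)/def2-SVP in the gas phase. A basis as small as def2-SVP describes oxidised sulfur poorly. With the geometries unchanged, a better level, ωB97M-V/def2-TZVP, gives this step a reaction energy of -48.8 kcal/mol.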